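Start with what the drawings settle, and nothing more. In `[CH2:1]=[N+:7]([O-:9])c1ccccc1` the group on N7 is a phenyl ring; in `[CH2:1]=[N+:7]([O-:9])CC` it is an ethyl group. The alkene `[CH2:6]=[CH:8]CC#N` is the same in both members and carries its cyanomethyl arm on C8. Two new bonds form, C1-C6 and O9-C8. C1-N7 drops to a single bond, and C6-C8 drops to a single bond. The product `N#CC[C@@H:8]1[CH2:6][CH2:1][N:7](c2ccccc2)[O:9]1` and its ethyl counterpart each have a ring of five atoms. N7 is joined to both C1 and O9, so the varied group sits next to the two atoms of the nitrone that take up a new bond, while N7 itself takes up none.

What could a group in that position do to the barrier? The forecaster reasoned that the phenyl group would be conjugated with the nitrone in the reactant and would stabilise it. It expected N7 to become amine-like in the transition state, and it expected that conjugation to be largely lost there. The forecaster reasoned that the stabilisation would then be paid back as barrier. To the forecaster the ethyl group was a plain alkyl substituent that should impose little penalty. The forecaster concluded that the ethyl member would have the lower barrier, and it guessed a size for the gap.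

To compare energies at all, one convention is needed: unless something else is named, an energy here is an electronic energy at ωB97M-V/def2-TZVP on geometries from B3LYP-D3(BJ)/def2-SVP in the gas phase, and a barrier is counted from the separated molecules. Now the direction of the effect. The blind forecast that the ethyl member would have the lower barrier does not hold: the barrier in electronic energy above the separated molecules at ωB97M-V/def2-TZVP//B3LYP-D3(BJ)/def2-SVP in the gas phase for the phenyl member, 5.0 kcal/mol, is lower than that for the ethyl member, 8.9 kcal/mol. The blind forecast of 2.0 kcal/mol for the gap by which the ethyl member would lie below the other, both barriers taken in electronic energy above the separated molecules at ωB97M-V/def2-TZVP//B3LYP-D3(BJ)/def2-SVP in the gas phase, came out 5.9 kcal/mol too large.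

What, then, does putting phenyl in place of ethyl on N7 do to the barrier? The barrier in electronic energy above the separated molecules at ωB97M-V/def2-TZVP//B3LYP-D3(BJ)/def2-SVP in the gas phase of the phenyl member lies 3.9 kcal/mol below that of the ethyl member.

A sceptic wants more than one number from each member, and the transition states have to be inspected next. Bond orders are Wiberg bond orders in the IAO basis and charges are IAO charges, at B3LYP-D3(BJ)/def2-SVP. How far have C1-C6 and O9-C8 come in each member, what charges sit on the four atoms that join up, and how evenly do the two new bonds grow? The two members are about the same in the mean share of their change in bond order that the two forming bonds have made, the charge on C1, the charge on O9, the charge on C6, the charge on C8 and the synchronicity, all at the transition state. And where on the path does each saddle point lie? The transition state is early in both members.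

That leaves the end of the step, which has to be known as well. For the two products, the reaction energy in electronic energy between the separate, relaxed molecules of the two sides at ωB97M-V/def2-TZVP//B3LYP-D3(BJ)/def2-SVP in the gas phase for the phenyl member, -41.6 kcal/mol, is lower than that for the ethyl member, -36.4 kcal/mol.

One last question: what do the barriers look like at the level that supplied the geometries? The barrier in electronic energy above the separated molecules at B3LYP-D3(BJ)/def2-SVP in the gas phase for the ethyl member, 4.0 kcal/mol, is higher than that for the phenyl member, -0.6 kcal/mol.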